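A forecaster was shown the structures of this step, the bonds that change, the level, the medium and what was asked; no number of the calculation was in view. The reaction as drawn is `C/[N:8]=[N+:4](\C)[N-:5]C(=O)C(F)(F)F.CCOC(=O)[C:9]#[CH:1]>>CCOC(=O)[C:9]1=[CH:1][N:5](C(=O)C(F)(F)F)[N:4](C)[N:8]1C`. As drawn, from left to right, this step is a 1,3-dipolar cycloaddition of an azimine to an alkyne. Partner A is `C/[N:8]=[N+:4](\C)[N-:5]C(=O)C(F)(F)F`, which bears N4, N5 and N8, and partner B is `[CH:1]#[C:9]C(=O)OCC`, which bears C1 and C9. In the drawing N8 carries a methyl group and a double bond to N4. N4 carries the formal positive charge and a further methyl group, and N5 carries the formal negative charge and the trifluoroacetyl group. In partner B, C1 is the terminal carbon of the triple bond and C9 bears the ester group. N8-C9 and N5-C1 are the two bonds that form, and they close a five-membered ring of N4, N5, N8, C1 and C9. N8-N4 drops to a single bond, and the link between C9 and C1 is drawn as a double bond in the product.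

The forecaster reasoned that the ester group would polarise the triple bond and make C1 the electrophilic end. It reasoned that N5 would remain the nucleophilic end of the dipole despite the trifluoroacetyl group. N5 should reach toward C1 in the manner of a conjugate addition. The forecaster judged N8 to be the less nucleophilic nitrogen and expected N8-C9 to stay noticeably longer than N5-C1 at the saddle point. For the barrier, the forecaster reasoned that the trifluoroacetyl group would lower the highest occupied orbital of the dipole and thereby raise the barrier. It expected the ester group to compensate in part. The forecaster also thought that the stiff, linear alkyne would add to the climb. It expected both forming bonds to be long relative to their final lengths and both partners to be only mildly distorted. It concluded that the transition state would be early.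

In the calculation, the path runs in one stage. The optimised saddle point has N5-C1 at 2.00 Å at the transition state. The forecast of 2.15 Å for N5-C1 is 0.15 Å longer than the calculated value and counts as a hit. The same structure has N8-C9 at 2.28 Å. The forecast of 2.45 Å for N8-C9 is 0.17 Å longer than the calculated value. For scale, the path ends with N8-C9 at 1.41 Å at the product end of the path and N5-C1 at 1.41 Å.

How far have the bonds come? Charges are IAO charges and bond orders are Wiberg bond orders in the IAO basis, at B3LYP-D3(BJ)/def2-SVP. The two new links carry N8-C9 with a bond order of 0.27 at the transition state and N5-C1 with a bond order of 0.39. The links within the partners stand as N8-N4 with a bond order of 1.40, C9-C1 with a bond order of 2.41 and N4-N5 with a bond order of 1.19. In terms of progress, N8-C9 stands at 25% of its change in bond order, and N5-C1 stands at 37% of its change in bond order. The two forming bonds have made 31% of their change in bond order on average, with a synchronicity of 0.80 at the transition state. The blind forecast that the transition state would be early holds: the saddle point is early.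

On charge, partner A has given up 0.07 e of charge at the transition state, and partner B has taken up 0.07 e of charge at the transition state. Among the frontier orbitals, partner A has the HOMO of partner A at -7.0 eV at B3LYP-D3(BJ)/def2-SVP and the LUMO of partner A at -2.3 eV at B3LYP-D3(BJ)/def2-SVP. Partner B has the HOMO of partner B at -7.8 eV at B3LYP-D3(BJ)/def2-SVP and the LUMO of partner B at -1.4 eV at B3LYP-D3(BJ)/def2-SVP. The gap from the HOMO of partner A to the LUMO of partner B at B3LYP-D3(BJ)/def2-SVP, 5.6 eV, and the gap from the HOMO of partner B to the LUMO of partner A at B3LYP-D3(BJ)/def2-SVP, 5.5 eV, are about the same.

Now to the energies: what follows is electronic energy at ωB97M-V/def2-TZVP on geometries from B3LYP-D3(BJ)/def2-SVP in the gas phase wherever nothing else is named, with each barrier counted from the complex of the two partners. Turning to what the saddle point costs, the electronic distortion energy of partner B at B3LYP-D3(BJ)/def2-SVP in the gas phase, 8.7 kcal/mol, is smaller than that of partner A, 11.7 kcal/mol. Against this cost stands an electronic interaction energy of -19.4 kcal/mol between the two distorted partners at the transition state at B3LYP-D3(BJ)/def2-SVP in the gas phase. The step as a whole comes to a reaction energy of -49.4 kcal/mol in electronic energy between the minima at the two ends of the path at ωB97M-V/def2-TZVP//B3LYP-D3(BJ)/def2-SVP in the gas phase. For the height of the saddle point, the computed result is a barrier in electronic energy above the complex of the two partners at ωB97M-V/def2-TZVP//B3LYP-D3(BJ)/def2-SVP in the gas phase that comes to 17.2 kcal/mol. The blind forecast of 17.0 kcal/mol for the barrier in electronic energy above the complex of the two partners at ωB97M-V/def2-TZVP//B3LYP-D3(BJ)/def2-SVP in the gas phase lies 0.2 kcal/mol under the calculated value and counts as a hit.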